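`Cl[C:8]#[N+:9][N-:4]c1ccccc1.c1coc([CH:1]=[O:5])n1`

Two reactions, and one thing separates them: the group on C8 is chloro in one and hydrogen in the other. What entitles anyone to call that the only difference? The drawings do. The chloro member runs as `Cl[C:8]#[N+:9][N-:4]c1ccccc1.c1coc([CH:1]=[O:5])n1>>Cl[C:8]1=[N:9][N:4](c2ccccc2)[C@H:1](c2ncco2)[O:5]1`. The hydrogen member starts from `C#[N+][N-]c1ccccc1`, meets the same partner, `O=Cc1ncco1`, and ends as `C1=NN(c2ccccc2)[C@@H](c2ncco2)O1`.

Before any number, read what the drawings require. C8-O5 forms and N4-C1 forms, and a five-membered ring closes. O5-C1 drops to a single bond, and C8-N9 goes from a triple to a double bond. The varied group therefore stands directly on an atom that gains a bond, and it is the reacting centre itself that has been altered.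

Three things have to be known. Does the swap alter the barrier at all? If it does, do the two new bonds stand differently at the transition state? And what, at the atoms, differs between the members? None of this can be settled from a drawing, and an energy has to come from the calculation.

For the energies that now come, energies are given in electronic energy at ωB97M-V/def2-TZVP//B3LYP-D3(BJ)/def2-SVP in the gas phase, unless something else is named, and a barrier is counted from the separated molecules. Going from the hydrogen member to the chloro member lowers the barrier in electronic energy above the separated molecules at ωB97M-V/def2-TZVP//B3LYP-D3(BJ)/def2-SVP in the gas phase by 1.5 kcal/mol, from 3.0 kcal/mol to 1.5 kcal/mol.

A pair of barriers leaves the bonds unexamined, and each transition state has to be inspected in its own right. Charges are IAO charges and bond orders are Wiberg bond orders in the IAO basis, at B3LYP-D3(BJ)/def2-SVP.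

The bond to ask about at the outset is C8-O5, on the atom that was changed, and its measure is the other new bond, N4-C1. At the transition state of the chloro member, C8-O5 and N4-C1 are about equally far along. For the other member the same question gets its own answer: at the transition state of the hydrogen member, C8-O5 and N4-C1 are about equally far along.

Where on the path do these structures lie? The transition state is early in both members.

Now the atom that carries the varied group. What charge does C8 hold at the saddle point in each member? The charge on C8 at the transition state of the chloro member, 0.07 e, is more positive than that at the transition state of the hydrogen member, 0.02 e.

A careful reader then checks the remaining reacting atoms and the progress of the bonds, and the calculation covers them in one comparison: the two members are about the same in the mean share of their change in bond order that the two forming bonds have made, the charge on N4, the charge on O5, the charge on C1 and the synchronicity, all at the transition state.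

That leaves the far end of the step, the two five-membered rings drawn above. Where does each member finish? The reaction energy in electronic energy between the separate, relaxed molecules of the two sides at ωB97M-V/def2-TZVP//B3LYP-D3(BJ)/def2-SVP in the gas phase for the hydrogen member, -56.5 kcal/mol, is higher than that for the chloro member, -60.8 kcal/mol.

One last check: how far does the comparison of barriers hang on the level used for the energies? At the level of the geometries, the barrier in electronic energy above the separated molecules at B3LYP-D3(BJ)/def2-SVP in the gas phase for the chloro member, -2.0 kcal/mol, is lower than that for the hydrogen member, 0.2 kcal/mol.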